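`Fc1c[n:6][c:1]([N:5]=[N+:9]=[N-:2])s1>>Fc1c[n:6]2[n:2][n:9][n:5][c:1]2s1`

`CC(=O)c1c[n:6][c:1]([N:5]=[N+:9]=[N-:2])s1>>CC(=O)c1c[n:6]2[c:1](s1)[n:5][n:9][n:2]2`

One class holds both reactions shown: taken from left to right as drawn, either one is an azide-tetrazole ring closure.

The fluoro member and the acetyl member are built on the same core. On the left-hand side stands a thiazole ring with an azide chain on C1, the ring carbon between sulfur and N6; the chain runs from C1 through N5 and N9 to its end nitrogen, N2. On the right-hand side of each reaction that open chain is gone: a tetrazole ring is fused to the thiazole ring, and the two rings share C1 and N6. The one new bond is N6-N2, between the ring nitrogen and the end of the chain, and it closes the ring of C1, N5, N9, N2 and N6. No bond breaks as drawn. C1-N5 rises to a double bond, and C1-N6 and N5-N9 each drop to a single bond. The one change from member to member is the group on the ring carbon bonded to sulfur: a fluorine atom in the fluoro member, an acetyl group in the acetyl member. That carbon carries its group on both sides of each reaction, further off from the atoms whose bonds change. One ring carbon stands between it and N6, and sulfur stands between it and C1.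

Either member's reaction energy is a difference between the reactant and the product, each at its lowest located minimum: right-hand side less left-hand side; two reaction energies within 1.0 kcal/mol of each other are too close to call; otherwise the more negative one is named as the lower; only the level changes; the reaction energies stay electronic and in the gas phase; the four numbers rest on the structures optimised at B3LYP-D3(BJ)/def2-SVP.

The fluoro member's reaction energy at B3LYP-D3(BJ)/def2-SVP amounts to 6.6 kcal/mol, the acetyl member's to 8.0 kcal/mol, so that the fluoro member lies 1.4 kcal/mol lower.

The fluoro member has a reaction energy of 6.3 kcal/mol at B3LYP-D3(BJ)/def2-TZVP, the acetyl member one of 7.9 kcal/mol: a difference of 1.6 kcal/mol, and the fluoro member lies lower.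

On paper, the acetyl member's reaction forwards and the fluoro member's backwards add up to an exchange, whose energy is the acetyl member's reaction energy less the fluoro member's.

As the level changes, the fluoro member's reaction energy shifts by -0.3 kcal/mol, the acetyl member's by -0.1 kcal/mol; the difference reads +1.4 kcal/mol at B3LYP-D3(BJ)/def2-SVP and +1.6 kcal/mol at B3LYP-D3(BJ)/def2-TZVP and so changes by 0.2 kcal/mol.

In this class, where 447 pairs of 391 reactions are counted, signs aside, the median is 0.1 kcal/mol for a reaction energy's shift and 0.1 kcal/mol for a difference's change, and 0.3 kcal/mol bounds the change in eight pairs out of ten; a lower member can be named at B3LYP-D3(BJ)/def2-SVP in 162 pairs: at B3LYP-D3(BJ)/def2-TZVP the same member is lower in 153, the other in none, and the call is too close in 9; this pair is one of the pairs counted for the class.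

If a pair is a new one of this class, take the difference as it stands at B3LYP-D3(BJ)/def2-SVP and use that value at B3LYP-D3(BJ)/def2-TZVP: eight pairs out of ten stay within 0.3 kcal/mol; the lower member stays the lower in 153 of 162 pairs that can be ranked; for a single reaction energy the median shift, 0.1 kcal/mol, is not above the 0.1 kcal/mol by which a difference changes; agreement between the two settings is counted; the accuracy of either level is a separate matter.

This pair's own difference changes by 0.2 kcal/mol between the two settings, within the rule's 0.3 kcal/mol; and the fluoro member keeps the lower reaction energy from B3LYP-D3(BJ)/def2-SVP to B3LYP-D3(BJ)/def2-TZVP.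

How often such an estimate holds was counted on some computed cases of the class; for further cases it may hold less often.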